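Exam question: follow the reaction `CC(=O)OCC[C:6]#[CH:7].C[BH:3]C>>CC(=O)OCC[C:6](=[CH2:7])[B:3](C)C` along its path from the reactant end to the product end, bond by bond.

Answer: the reactant side holds two molecules. The first is the alkyne `[CH:7]#[C:6]CCOC(C)=O`, with a terminal triple bond C6-C7; C7 carries one hydrogen, and C6 is tied through a chain of two methylene groups to the oxygen of the ester group. The second is the borane `C[BH:3]C`, in which B3 carries two methyl groups and the hydrogen H3. The step drawn here, read from left to right, is a hydroboration of an alkyne by a free monomeric borane, boron and hydrogen adding to one side over four centres.

The drawn structures say which bonds are at stake. Two bonds form, C6-B3 and C7-H3, and one breaks, B3-H3. Boron thus ends on the inner alkyne carbon C6, the one bearing the chain, and H3 ends on the outer carbon C7, which becomes a methylene end. C6-C7, drawn triple on the left, is drawn double on the right, and the ester group is drawn alike on both sides. The four atoms involved are B3, H3, C6 and C7.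

The charges are IAO charges and the bond orders are of Wiberg's kind, in the IAO basis. What follows is electronic energy at B3LYP-D3(BJ)/def2-SVP in the gas phase, with each barrier counted from the complex of the two partners, wherever nothing else is named.

The atoms to look at are B3, H3, C6 and C7. 2% of the way along the stretch of the path in which the bonds change, the electronic energy at B3LYP-D3(BJ)/def2-SVP in the gas phase lies 3.4 kcal/mol above the complex of the two partners; C6-B3 measures 2.35 Å (bond order 0.17), C7-H3 measures 2.39 Å (0.01), B3-H3 measures 1.22 Å (0.94).

How high does the energy stand at the top of the path? The calculation finds a barrier that comes to 5.6 kcal/mol in electronic energy above the complex of the two partners at B3LYP-D3(BJ)/def2-SVP in the gas phase. Beside it stands a barrier that comes to 5.6 kcal/mol in electronic energy above the complex of the two partners at ωB97M-V/def2-TZVP//B3LYP-D3(BJ)/def2-SVP in the gas phase. The path runs in one stage.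

Where does the transition state lie? The transition state lies at 43% of the stretch of the path in which the bonds change. How far have the bond changes come there? Judged by how far the bond changes have come at the transition state, 25% on average (under 40% early, over 60% late), the transition state is early; the per cent of the stretch says where it lies on the way, which is another measure. Which of the two new bonds has come further there, C6-B3 or C7-H3? At the transition state, C6-B3 is further along than C7-H3. And how does C6-B3 stand beside the bond that breaks, B3-H3? C6-B3 is further along than B3-H3 at the transition state.

Do the bonds change together or one after the other? Along the path C7-H3 lags behind C6-B3. By what point of the path has each new bond made half of its change? C6-B3 has made half of its change by 46% of the stretch of the path in which the bonds change, and C7-H3 has made half of its change by 62% of that stretch. And the bond that breaks, B3-H3? B3-H3 has made half of its change by 59% of that stretch.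

The next atoms to look at are C7 and H3, with C6 and B3 beside them. 50% of the way along the stretch of the path in which the bonds change, the electronic energy at B3LYP-D3(BJ)/def2-SVP in the gas phase lies 5.4 kcal/mol above the complex of the two partners; C6-B3 measures 1.74 Å (bond order 0.59), C7-H3 measures 1.74 Å (0.18), B3-H3 measures 1.26 Å (0.71). The point at 50% of that stretch is not the path's end: its energy stands 51.1 kcal/mol above the minimum at the product end of the path. The step carries a -45.7 kcal/mol reaction energy in electronic energy between the minima at the two ends of the path at B3LYP-D3(BJ)/def2-SVP in the gas phase.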